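How far along its path does the saddle point of this step lie, how does that go with the reaction energy, and does the step go with its class?

At the reactant end of the path, before any bond has started to change, there is one molecule: a seven-membered ring of six carbons and one sulfur, with a ketone side chain. As drawn, the step is `CCC(=O)[C:8]1=[CH:9][CH:3]=[CH:4][CH2:7][S:10](=O)(=O)[CH2:2]1>>CCC(=O)[C:8](/[CH:9]=[CH:3]\[CH:4]=[CH2:7])=[CH2:2].O=[S:10]=O`. As drawn, from left to right, this step is a cheletropic loss of sulfur dioxide from a 2,7-dihydrothiepine 1,1-dioxide to a hexa-1,3,5-triene whose middle double bond is cis along the chain.

Going round the ring from the sulfur, S10 carries two oxygens, each doubly bonded, and is joined by single bonds to the two methylene carbons C7 and C2. C2 is bonded to C8, C8 is doubly bonded to C9, C9 is singly bonded to C3, C3 is doubly bonded to C4, and C4 is singly bonded to C7, which closes the ring. C9, C3 and C4 each carry one hydrogen. C8 carries no hydrogen; its substituent is the propanoyl group, a carbonyl carbon bonded to C8 and to an ethyl group. The two carbons attached to S10 have different neighbours: C2 is attached to the carbon that bears the ketone group, whereas C7 is attached to C4, which bears a hydrogen. C2 and C7 themselves carry two hydrogens each and no other group.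

Two bonds break, C7-S10 and C2-S10. S10 departs with both of its oxygens as sulfur dioxide, `O=S=O`, and the ring is gone. C8-C2 rises to a double bond, C3-C9 rises to a double bond and C7-C4 rises to a double bond. C9-C8 drops to a single bond and C4-C3 drops to a single bond. The organic product is `[CH2:7]=[CH:4]/[CH:3]=[CH:9]\[C:8](=[CH2:2])C(=O)CC`, an open chain of six carbons running C2, C8, C9, C3, C4, C7, with double bonds at its two ends and in its middle. C2 and C7 are now its two terminal methylene carbons, each with its two hydrogens. The propanoyl group stays on C8, one atom in from the chain end at C2, and its carbon-oxygen double bond is drawn alike on both sides.

Energies are electronic, at B3LYP-D3(BJ)/def2-SVP in the gas phase, counted from the minimum at the reactant end of the path; how far a bond has come means the share made of its change in Wiberg bond order between the path's two ends. 20.5 kcal/mol up to the saddle point, +14.3 kcal/mol from end to end of the path. The saddle point has C7-S10 at 2.55 Å (bond order 0.18) and C2-S10 at 2.24 Å (bond order 0.34). 66%: so far, on the mean, the two breaking bonds have come at the saddle point; over 106 steps of the class, computed alike, the median is 64%, and the middle eight tenths run from 59% to 67%: this step lies at the upper edge of that span, within a point of its end. Cut in two at their median reaction energy, +12.3 kcal/mol, these steps part so: the less uphill half has its saddle points at a median of 63%, the other half at 65%: 2 points apart, the less uphill half the less far along, but step by step the tie is weak (a correlation of +0.47 between reaction energy and progress; under +0.50): in this class the two halves do not part clearly; this step is of the more uphill half. Beside two other classes computed alike, from the most downhill on, each with its median reaction energy and the median of how far the bonds have come at its saddle points: 395 steps of the kind a 1,3-dipolar cycloaddition of a nitrile sulfide to an alkyne: -75.2 kcal/mol, 18%; 48 steps of the kind an uncatalysed four-centre hydrosilylation of an imine: -28.6 kcal/mol, 46%; this step's own class, 106 steps: +12.3 kcal/mol, 64%. A next step of this step's class has 5 points to allow for around the class's median: eight of ten or more of its steps keep within that. On the same geometries the more reliable ωB97M-V/def2-TZVP gives this step a barrier of 37.1 kcal/mol and a reaction energy of +23.2 kcal/mol. At ωB97M-V/def2-TZVP the median reaction energy for this step's class would be about +22 kcal/mol in place of +12.3 kcal/mol. At ωB97M-V/def2-TZVP the median reaction energy for the 1,3-dipolar cycloaddition of a nitrile sulfide to an alkyne would be about -83 kcal/mol in place of -75.2 kcal/mol.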